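A forecaster was given the drawn structures, the bonds that change, the level and the medium, and it saw no number of the calculation. Neither the barrier nor the lengths of the changing bonds at the saddle point stood before it. The step as drawn is `C1(NC(N[C@H](C=1/[C:7]([O:3][CH2:2][CH:4]=[CH2:8])=[CH:6]\Cc1ccccc1)c1cc(Cl)c(cc1)O)=O)CC>>c1c(cccc1)C[C@@H:6]([C:7](C1=C(CC)NC(N[C@H]1c1cc(c(O)cc1)Cl)=O)=[O:3])[CH2:8][CH:4]=[CH2:2]`. Read left to right, the step is the Claisen rearrangement of an allyl enol ether. In the reactant, O3 links C2 of the allyl group to C7. C7 carries a double bond to C6 and is joined to an alkene carbon of the ring, whose partner carbon bears an ethyl group and a nitrogen of the urea unit. C6 carries a benzyl group. Between the two structures, C8-C6 forms and C2-O3 breaks. C7-C6 turns into a single bond, O3-C7 turns into a double bond, C4-C2 turns into a double bond and C8-C4 becomes a single bond. In the product, C7 is a ketone carbon and the allyl group is bound to C6 through C8.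

The forecaster reasoned that the urea nitrogen would push electron density through the ring alkene toward C7. Such a group should stabilise a polarised transition state, and the forecaster expected the developing conjugated carbonyl to help as well. Twisting between the ring and the vinyl ether might limit that conjugation, so the forecaster expected only a moderate reduction of the barrier below that of the unsubstituted parent. The forecaster pictured a dissociative transition state. C2-O3 should stretch a little beyond its length in the parent, and the forecaster attributed that extra stretch to the donor and conjugating group at C7. The forecaster expected a long C8-C6 distance, since carbon-carbon bonding should be less advanced than the loss of the oxygen and the substituted C6 should resist close approach.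

Both geometries and energies were computed with OrbMol v2, a neural network potential. Gas-phase electronic energy is meant, counted from the reactant-side minimum, save where noted. The calculation yields a reaction energy that comes to -19.5 kcal/mol from one end of the path to the other. The step has a 32.8 kcal/mol barrier, and the blind guess of 26.0 kcal/mol for the barrier was 6.8 kcal/mol too low. The path started from one starting conformer.

The geometry comes next. The Wiberg bond orders are those of GFN2-xTB. The computation finds C7-C6 with a bond order of 1.43 in the transition state and O3-C7 with a bond order of 1.37. Beside them stand C4-C2 with a bond order of 1.39 and C8-C4 with a bond order of 1.52. The two bonds drawn as changing appear as C8-C6 with a bond order of 0.35 and C2-O3 with a bond order of 0.45.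

Distances complete the account of the carbon-carbon bond. The product has C8-C6 of length 1.54 Å at the product end of the path. Against this stands a C8-C6 distance of 2.19 Å in the transition structure; the forecast of 2.35 Å for C8-C6 came out 0.16 Å too long. The carbon-oxygen bond comes with C2-O3 measuring 1.42 Å at the start of the path. Opposite it stands a C2-O3 distance of 1.89 Å at the transition state. The forecast of 2.00 Å for C2-O3 was 0.11 Å too long. The potential was built to copy ωB97M-V/def2-TZVPD. The energy of the saddle point was lowered by three tenths of a kcal/mol, to match DFT on related steps.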